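Look at the bonds you have to account for in `COC(=O)C[N+:3](=[CH2:8])[O-:1].C1COC([C:6]#[CH:2])O1>>COC(=O)C[N:3]1[CH2:8][CH:2]=[C:6](C2OCCO2)[O:1]1`. Two bonds form, C8-C2 and O1-C6, and both are new links between the partners. C8 is the methylene end of the first partner, and O1 is the negatively charged oxygen on N3. C2 is the terminal alkyne carbon, and C6 is the alkyne carbon that carries the ring with two oxygen atoms. C8-N3 drops to a single bond, and C2-C6 drops to a double bond. Which bond breaks outright? On the drawing, none: each partner keeps its atoms, and the product holds one new ring through N3, C8, C2, C6 and O1. The step drawn here, read from left to right, is a 1,3-dipolar cycloaddition of a nitrone to an alkyne.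

You now need a geometry. The saddle point and the minima on both sides were optimised at B3LYP-D3(BJ)/def2-SVP in the gas phase, and at that saddle point the reacting atoms form a ring of five atoms. Every other level you meet below is a single point on those same structures. Two questions are open. How high is the barrier at this one saddle point? And how far does that number differ from level to level? The level is B3LYP-D3(BJ)/def2-SVP in the gas phase, the energies are given in electronic energy and a barrier is counted from the complex of the two partners, unless something else is named.

Begin with the dispersion term. At B3LYP-D3(BJ)/def2-SVP, in electronic energy, the D3(BJ) dispersion term lowers the barrier, counted from the complex of the two partners, by 1.9 kcal/mol. What does a change of basis set alone do on these structures? With B3LYP-D3(BJ)/def2-SVP as the reference, B3LYP-D3(BJ)/6-31G(d)//B3LYP-D3(BJ)/def2-SVP moves the barrier, counted from the complex of the two partners, by no more than 0.9 kcal/mol, in electronic energy in the gas phase: the two values count as about the same. Next come two levels with a different functional, each with its own basis set. With B3LYP-D3(BJ)/def2-SVP as the reference, M06-2X/6-311+G(d,p)//B3LYP-D3(BJ)/def2-SVP gives a barrier, counted from the complex of the two partners, that is 3.4 kcal/mol higher, in electronic energy in the gas phase. With B3LYP-D3(BJ)/def2-SVP as the reference, M06-2X/6-31G(d)//B3LYP-D3(BJ)/def2-SVP gives a barrier, counted from the complex of the two partners, that is 1.3 kcal/mol higher, in electronic energy in the gas phase. One level remains. With B3LYP-D3(BJ)/def2-SVP as the reference, ωB97X-D/6-311+G(d,p)//B3LYP-D3(BJ)/def2-SVP gives a barrier, counted from the complex of the two partners, that is 4.1 kcal/mol higher, in electronic energy in the gas phase.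

You have the shifts, so now ask for the barriers themselves, in the same order of levels. What do they come to? Level after level on the same structures (the saddle point and the minima on both sides, from B3LYP-D3(BJ)/def2-SVP), the barrier in electronic energy above the complex of the two partners in the gas phase reads 12.0 kcal/mol at B3LYP-D3(BJ)/def2-SVP, 13.9 kcal/mol at B3LYP/def2-SVP, 11.1 kcal/mol at B3LYP-D3(BJ)/6-31G(d), 15.4 kcal/mol at M06-2X/6-311+G(d,p), 13.3 kcal/mol at M06-2X/6-31G(d) and 16.1 kcal/mol at ωB97X-D/6-311+G(d,p).

Now turn from the saddle point to the two minima. What separates them in energy? The calculation opens with a reaction energy that comes to -48.3 kcal/mol in electronic energy between the minima at the two ends of the path at B3LYP-D3(BJ)/def2-SVP in the gas phase. Beside it stands a reaction energy that comes to -46.7 kcal/mol in electronic energy between the minima at the two ends of the path at B3LYP/def2-SVP//B3LYP-D3(BJ)/def2-SVP in the gas phase. Then you have a reaction energy that comes to -50.6 kcal/mol in electronic energy between the minima at the two ends of the path at B3LYP-D3(BJ)/6-31G(d)//B3LYP-D3(BJ)/def2-SVP in the gas phase. After that comes a reaction energy that comes to -48.5 kcal/mol in electronic energy between the minima at the two ends of the path at M06-2X/6-311+G(d,p)//B3LYP-D3(BJ)/def2-SVP in the gas phase. Next stands a reaction energy that comes to -55.6 kcal/mol in electronic energy between the minima at the two ends of the path at M06-2X/6-31G(d)//B3LYP-D3(BJ)/def2-SVP in the gas phase. And the series closes with a reaction energy that comes to -48.0 kcal/mol in electronic energy between the minima at the two ends of the path at ωB97X-D/6-311+G(d,p)//B3LYP-D3(BJ)/def2-SVP in the gas phase.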